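The bonds to make and break can be read off `CCC[C:2]1([C:4](=[O:9])[N-:7][Br:6])CC1>>CCC[C:2]1([N:7]=[C:4]=[O:9])CC1.[Br-:6]`: C2-N7 forms, C2-C4 breaks and N7-Br6 breaks. The step drawn here, read from left to right, is a Hofmann rearrangement of an N-haloamide anion to an isocyanate and a halide ion. In the same step C4-N7 rises to a double bond.

Look at the starting anion. It carries a three-membered carbon ring. C2 is one of the ring carbons, and it also holds a propyl chain and the carbonyl carbon C4, so C2 has four carbon neighbours and no hydrogen. The negative charge is drawn on N7, and N7 also holds the bromine Br6. The product keeps the ring and the chain on C2, so the whole substituted carbon has to move from C4 over to N7.

That leaves several open questions for a chemist planning around this step. Does Br6 leave on its own and give a species that waits for C2, or does C2 set off while Br6 is still attached? How far has each bond come at the top of the climb? How much does that climb cost, and where does the step end?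

In the calculation, the path runs in one stage. The anion starts with N7-Br6 at 1.95 Å at the reactant end of the path and C2-C4 at 1.54 Å. The saddle point has 2.02 Å for C2-N7 and 1.67 Å for C2-C4 and 2.56 Å for N7-Br6 at the transition state, and the isocyanate carries C2-N7 at 1.42 Å at the product end of the path.

Now for how far each bond has come. The charges are IAO charges and the bond orders are of Wiberg's kind, in the IAO basis, at B3LYP-D3(BJ)/ma-def2-SVP (with p functions on hydrogen). N7-Br6 has made 65% of its change in bond order at the transition state. Of the two carbon bonds, C2-C4 has made 34% of its change in bond order, and C2-N7 has made 28% of its change in bond order. As for the sequence, along the path C2-N7 lags behind N7-Br6, and along the path C2-C4 lags behind N7-Br6.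

Br6 has to end up as bromide, so how much negative charge has reached it at the saddle point? The anion has a charge of -0.10 e on Br6 at the reactant end of the path, and the saddle point has a charge of -0.72 e on Br6 at the transition state. For the nitrogen, the same two points give a charge of -0.58 e on N7 at the reactant end of the path and a charge of -0.35 e on N7 at the transition state.

Where between reactant and product does the saddle point lie? The transition state is central, and on average the three forming and breaking bonds stand at 42% of their change in bond order at the transition state.

Now the cost of the step. What follows is electronic energy with zero-point energy at ωB97M-V/def2-TZVP on geometries from B3LYP-D3(BJ)/ma-def2-SVP (with p functions on hydrogen) in a conductor-like polarizable continuum model of water, with each barrier counted from the reactant at its lowest located minimum, wherever nothing else is named; the geometries were optimised in that medium too. The climb comes out as a 17.5 kcal/mol barrier at ωB97M-V/def2-TZVP//B3LYP-D3(BJ)/ma-def2-SVP (with p functions on hydrogen) in a conductor-like polarizable continuum model of water, in electronic energy with zero-point energy, above the reactant at its lowest located minimum. The step ends with a reaction energy of -38.2 kcal/mol at ωB97M-V/def2-TZVP//B3LYP-D3(BJ)/ma-def2-SVP (with p functions on hydrogen) in a conductor-like polarizable continuum model of water, in electronic energy with zero-point energy, between the separate, relaxed molecules of the two sides.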